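What do the two structures show? The methyl member is `C[N:1](C)[N:5](C)[CH:8](C)[OH:7]`, going to `C[N:1](C)[CH:8](C)[N:5](C)[OH:7]`; the hydrogen member is `C[N:1](C)[N:5](C)[CH2:8][OH:7]`, going to `C[N:1](C)[CH2:8][N:5](C)[OH:7]`. In both reactants N1 bears two methyl groups, N5 bears one, and C8 bears the hydroxyl oxygen O7. C8 sits between N5 and O7.

Which bonds change? C8-N1 forms and N5-O7 forms. C8-O7 breaks and N5-N1 breaks. The four reacting atoms make a ring of four at the saddle point.

Where does the one change sit? It sits on C8, an atom that gains one bond and gives up another. C8 carries a methyl group in one member and a second hydrogen in the other.

What would one expect from that? The forecaster reasoned that C8 would turn positive as the hydroxyl oxygen departs. It thought that a methyl group on C8 would feed electron density to such a centre and would give nothing comparable to the saturated carbon of the reactant. The forecaster judged that the opposing effects of the methyl group would weigh less, and it expected the methyl member to have the lower barrier.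

How are the energies given? For what comes next, the level is B3LYP-D3/TZVP in the gas phase and the energies are given in electronic energy, unless something else is named; a barrier is counted from the reactant as the data set optimised it on its own. The energies are the RGD1 data set's own, at B3LYP-D3/TZVP; the set assigned each saddle point to its reaction with a trained classifier and reports no path followed from any of them at a DFT level; bond orders and charges are ours, at B3LYP-D3(BJ)/def2-SVP on the data set's geometries.

What does the change do to the barrier? The calculation gives that the barrier in electronic energy at B3LYP-D3/TZVP in the gas phase (above the reactant as the data set optimised it on its own) of the methyl member and that of the hydrogen member lie 0.9 kcal/mol apart, which counts as about the same. On the two barriers: the blind forecast that the methyl member would have the lower barrier does not hold: the barrier in electronic energy at B3LYP-D3/TZVP in the gas phase (above the reactant as the data set optimised it on its own) for the hydrogen member, 79.6 kcal/mol, and that for the methyl member, 78.7 kcal/mol, are about the same.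

What about the bond from C8 to oxygen? In the calculation, C8-O7 at the transition state of the methyl member, 2.28 Å, is longer than that bond at the transition state of the hydrogen member, 2.15 Å. For what is said of a bond's advance, bond orders are Wiberg bond orders in the IAO basis, at B3LYP-D3(BJ)/def2-SVP on the data set's geometries. C8-O7 is further along than C8-N1 at the transition state of the methyl member.

And the bond that oxygen makes to N5? The calculation finds that N5-O7 at the transition state of the methyl member, 2.38 Å, is longer than that bond at the transition state of the hydrogen member, 2.31 Å. C8-O7 is further along than N5-O7 at the transition state of the methyl member, and C8-O7 is further along than N5-O7 at the transition state of the hydrogen member.

What of the bond between the two nitrogens? Here N5-N1 at the transition state of the methyl member, 1.67 Å, is shorter than that bond at the transition state of the hydrogen member, 1.72 Å. At the transition state of the methyl member, C8-N1 is further along than N5-N1, and at the transition state of the hydrogen member, C8-N1 is further along than N5-N1.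

How long is the new bond at C8? The calculation gives C8-N1 measuring 1.58 Å at the transition state of the methyl member and C8-N1 measuring 1.61 Å at the transition state of the hydrogen member.

How evenly do the four bonds change? The calculation gives a synchronicity of 0.63 at the transition state of the methyl member and a synchronicity of 0.68 at the transition state of the hydrogen member. On the average, the mean share of their change in bond order that the four forming and breaking bonds have made at the transition state of the hydrogen member, 50%, and that at the transition state of the methyl member, 52%, are about the same, and the transition state is central in both members.

What separates the two sides in energy? The calculation gives that the reaction energy in electronic energy at B3LYP-D3/TZVP in the gas phase (between the molecules of the two sides, each as the data set optimised it on its own) for the hydrogen member, 10.1 kcal/mol, is lower than that for the methyl member, 13.7 kcal/mol.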